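`C[C:5]#[N+:1][CH2-:2].C/[CH:6]=[CH:8]/OC(F)(F)F`

Two bonds have to be made here, C5-C8 and C2-C6, and the drawing shows where they go: `C[C:5]#[N+:1][CH2-:2].C/[CH:6]=[CH:8]/OC(F)(F)F>>C[C:5]1=[N:1][CH2:2][C@H:6](C)[C@H:8]1OC(F)(F)F`. The step drawn here, read from left to right, is a 1,3-dipolar cycloaddition of a nitrile ylide to an alkene.

Read the left side atom by atom. C5 carries a methyl group and is triply bonded to N1, which bears the positive charge. N1 is joined to C2, a methylene end with the negative charge. The partner is an alkene: C6 carries a methyl group, and C8 carries the trifluoromethoxy group. C5 ends up bonded to C8, and C2 to C6. C8-C6 drops to a single bond. The product is a five-membered ring of four carbons and one nitrogen, with a carbon-nitrogen double bond in it.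

How high is the barrier to closing this ring? How far does that number differ from one level of theory to the next? And what is the energy of the whole step? The saddle point and the minima on both sides were optimised at B3LYP-D3(BJ)/def2-SVP, and every other level here is a single point on those geometries. For the energies, unless something else is named, barriers are counted from the separated molecules and given in electronic energy, in the gas phase, at B3LYP-D3(BJ)/def2-SVP.

The shifts come first. The first of the other levels keeps the functional and changes the basis set. With B3LYP-D3(BJ)/def2-SVP as the reference, B3LYP-D3(BJ)/def2-TZVP//B3LYP-D3(BJ)/def2-SVP gives a barrier, counted from the separated molecules, that is 3.2 kcal/mol higher, in electronic energy in the gas phase. Two further functionals stand on that same basis set. With B3LYP-D3(BJ)/def2-SVP as the reference, M06-2X/def2-TZVP//B3LYP-D3(BJ)/def2-SVP gives a barrier, counted from the separated molecules, that is 3.7 kcal/mol higher, in electronic energy in the gas phase. With B3LYP-D3(BJ)/def2-SVP as the reference, ωB97M-V/def2-TZVP//B3LYP-D3(BJ)/def2-SVP gives a barrier, counted from the separated molecules, that is 3.8 kcal/mol higher, in electronic energy in the gas phase. The last functional comes on two basis sets. With B3LYP-D3(BJ)/def2-SVP as the reference, ωB97X-D/6-311+G(d,p)//B3LYP-D3(BJ)/def2-SVP gives a barrier, counted from the separated molecules, that is 3.6 kcal/mol higher, in electronic energy in the gas phase. With B3LYP-D3(BJ)/def2-SVP as the reference, ωB97X-D/def2-SVP//B3LYP-D3(BJ)/def2-SVP gives a barrier, counted from the separated molecules, that is 2.4 kcal/mol higher, in electronic energy in the gas phase.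

Now the barriers themselves, in the same order of levels. Level after level on the same structures (the saddle point and the minima on both sides, from B3LYP-D3(BJ)/def2-SVP), the barrier in electronic energy above the separated molecules in the gas phase reads 4.5 kcal/mol at B3LYP-D3(BJ)/def2-SVP, 7.7 kcal/mol at B3LYP-D3(BJ)/def2-TZVP, 8.2 kcal/mol at M06-2X/def2-TZVP, 8.3 kcal/mol at ωB97M-V/def2-TZVP, 8.1 kcal/mol at ωB97X-D/6-311+G(d,p) and 6.9 kcal/mol at ωB97X-D/def2-SVP.

The step as a whole remains, from the two separate molecules on the left to the ring on the right, with the levels taken in the same order. In the calculation, the step comes to a -72.4 kcal/mol reaction energy at B3LYP-D3(BJ)/def2-SVP in the gas phase, in electronic energy, between the separate, relaxed molecules of the two sides. Beside it stands a -66.8 kcal/mol reaction energy at B3LYP-D3(BJ)/def2-TZVP//B3LYP-D3(BJ)/def2-SVP in the gas phase, in electronic energy, between the separate, relaxed molecules of the two sides. Next comes a -74.3 kcal/mol reaction energy at M06-2X/def2-TZVP//B3LYP-D3(BJ)/def2-SVP in the gas phase, in electronic energy, between the separate, relaxed molecules of the two sides. The list goes on with a -78.7 kcal/mol reaction energy at ωB97M-V/def2-TZVP//B3LYP-D3(BJ)/def2-SVP in the gas phase, in electronic energy, between the separate, relaxed molecules of the two sides. Then there is a -79.2 kcal/mol reaction energy at ωB97X-D/6-311+G(d,p)//B3LYP-D3(BJ)/def2-SVP in the gas phase, in electronic energy, between the separate, relaxed molecules of the two sides. The last entry is a -81.5 kcal/mol reaction energy at ωB97X-D/def2-SVP//B3LYP-D3(BJ)/def2-SVP in the gas phase, in electronic energy, between the separate, relaxed molecules of the two sides.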